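Take the bonds to be made and broken in `COC(=O)c1ccc([S@:5](=[O:8])[S:9][CH:2](C)C)cc1>>COC(=O)c1ccc([S:5][OH:8])cc1.C[C:2](C)=[S:9]`: H2-O8 forms, while H2-C2 and S9-S5 break. As drawn, from left to right, this step is a syn elimination of a thiosulfinate over five centres, giving a thiocarbonyl compound and a sulfenic acid.

The reactant is one molecule, a benzene ring carrying a methyl ester on one ring carbon and, on the opposite ring carbon, the sulfur S5. That sulfur bears three things as drawn: the ring, a doubly bonded oxygen O8, and a single bond to another sulfur, S9; the drawing also gives S5 a defined configuration. S9 is joined to C2, the central carbon of an isopropyl group, which holds two methyl groups and the hydrogen H2. Reading along the chain of reacting atoms gives O8, S5, S9, C2 and H2, with the oxygen at one end and the hydrogen at the other. The hydrogen H2 passes from C2 across to O8, and the link between the two sulfurs is lost. C2-S9 rises to a double bond, and the double bond from S5 to its oxygen becomes a single one. Two molecules come out. One is the sulfenic acid, where S5 now bears the ring and a single bond to O8, and O8 bears the former H2. The other is the thiocarbonyl compound, where C2 holds its two methyl groups and a double bond to S9.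

Electronic energies in the gas phase, barriers from the reactant at its lowest located minimum; both levels on geometries from B3LYP-D3(BJ)/def2-SVP. +12.8 kcal/mol: by so much this step's barrier moves from B3LYP-D3(BJ)/def2-SVP, 16.8 kcal/mol, to ωB97M-V/def2-TZVP, 29.6 kcal/mol. Computed alike, 96 steps of its class show a median move of +10.6 kcal/mol; eight of ten moves range from +9.5 kcal/mol to +11.8 kcal/mol: this step lies over the upper end of that span. For a next step computed alike expect the barrier at ωB97M-V/def2-TZVP within 1.2 kcal/mol of its barrier at B3LYP-D3(BJ)/def2-SVP plus the class's median: eight of ten or more of the counted steps lay inside. With no median added, this step's two barriers, 16.8 kcal/mol and 29.6 kcal/mol, are 12.8 kcal/mol apart; once the median is added the distance is 2.2 kcal/mol (the sum: 27.4 kcal/mol): outside the allowance. This step does not belong to the 96 steps counted.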